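The forecaster saw the structures, the bonds that change, the level and the medium, and it saw no calculated number of any kind. The reaction as drawn runs `CCc1cc(C)c[n:8]c1.C[C:4](=[O:6])[O:7][OH:9]>>CCc1cc(C)c[n+:8]([O-:9])c1.C[C:4]([OH:6])=[O:7]`. As drawn, from left to right, this step is an oxidation of a pyridine at nitrogen to its N-oxide by a peracid. Partner A is `CCc1c[n:8]cc(C)c1`, which bears N8, and partner B is `C[C:4](=[O:6])[O:7][OH:9]`, which bears H9, C4, O6, O7 and O9. Anyone can read the ring off the drawing: N8 is its only nitrogen, and the ethyl and methyl groups stand on the two ring carbons that are each one carbon removed from N8. In the acid, C4 bears O6 as a double bond and a chain runs on from C4 through O7 and O9 to H9. The drawing asks for two new bonds, N8-O9 and H9-O6, and for the loss of two others, O9-H9 and O9-O7. On the product side the former H9 sits on O6, and the double bond now joins C4 to O7.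

The forecaster pictured the lone pair on N8 attacking O9 along the axis of the weak oxygen-oxygen bond. It expected H9 to slide over to O6 in the same motion. The forecaster reasoned that the two alkyl groups would raise the lone pair a little and make the attack a little easier. It judged that the peracid would be an unactivated oxidant. The forecaster concluded that the barrier above the complex of the two partners would stay well below what a stepwise route would need. It reasoned that the stretch of O9-O7 and the approach of N8 to O9 would carry the motion at the saddle point. The forecaster expected N8-O9 to be still long there and not yet a covalent bond. It expected H9 to remain mostly on O9, with O6 only drawing it in. The forecaster reasoned that N8-O9 would only be beginning to form while O9-O7 would be stretched, and it concluded that the transition state would be central.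

Now the calculation, starting from the saddle point itself, which has a single imaginary frequency of 389i cm-1. The optimised structure has N8-O9 at 1.82 Å at the transition state. The forecast of 1.95 Å for N8-O9 is 0.13 Å longer than the calculated value and counts as a hit. Over on the acid, the carbonyl oxygen and the proton stand apart, with H9-O6 at 1.61 Å. The forecast of 1.55 Å for H9-O6 is 0.06 Å shorter than the calculated value and counts as a hit. The proton's old bond shows O9-H9 at 1.01 Å at the reactant end of the path and O9-H9 at 1.01 Å at the transition state. The peroxide link starts with O9-O7 at 1.43 Å at the reactant end of the path and comes to O9-O7 at 1.88 Å at the transition state.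

Energies need their terms stated before anything else. The level is ωB97M-V/def2-TZVP//B3LYP-D3(BJ)/def2-SVP in the gas phase, the energies are given in free energy (harmonic, 1 M) and a barrier is counted from the complex of the two partners, unless something else is named. The cost of bending each partner into its shape at the saddle point is the place to begin. The electronic distortion energy of partner B at B3LYP-D3(BJ)/def2-SVP in the gas phase, 31.6 kcal/mol, is larger than that of partner A, 1.3 kcal/mol. Against that cost stands an electronic interaction energy of -21.9 kcal/mol between the two distorted partners at the transition state at B3LYP-D3(BJ)/def2-SVP in the gas phase. The next question is the climb in free energy from the complex, taken at several levels on the same structures. Keeping the structures of the saddle point and of the minima on both sides as B3LYP-D3(BJ)/def2-SVP gave them, the barrier in free energy (harmonic, 1 M) above the complex of the two partners in the gas phase is 25.2 kcal/mol at B3LYP-D3(BJ)/def2-SVP, 23.2 kcal/mol at B3LYP-D3(BJ)/6-31G(d), 34.0 kcal/mol at M06-2X/6-311+G(d,p), 25.8 kcal/mol at PBE0-D3(BJ)/def2-TZVP and 30.7 kcal/mol at ωB97M-V/def2-TZVP. The blind forecast of 17.0 kcal/mol for the barrier in free energy (harmonic, 1 M) above the complex of the two partners at ωB97M-V/def2-TZVP//B3LYP-D3(BJ)/def2-SVP in the gas phase lies 13.7 kcal/mol under the calculated value. Past the saddle point, the step ends with a reaction energy of -25.3 kcal/mol at ωB97M-V/def2-TZVP//B3LYP-D3(BJ)/def2-SVP in the gas phase, in free energy (harmonic, 1 M), between the minima at the two ends of the path.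

Lengths are one way to read the saddle point, and bond orders are another. Bond orders are Wiberg bond orders in the IAO basis and charges are IAO charges, at B3LYP-D3(BJ)/def2-SVP. How far has each bond come by this point? The bond order of N8-O9 at the transition state, 0.48, is larger than that of H9-O6, 0.17, and the bond order of O9-O7 at the transition state, 0.45, is smaller than that of O9-H9, 0.69. N8-O9 has made 37% of its change in bond order at the transition state, and H9-O6 has made 24% of its change in bond order. O9-H9 has made 0% of its change in bond order, and O9-O7 has made 53% of its change in bond order. On average the four forming and breaking bonds stand at 28% of their change in bond order. The blind forecast that the transition state would be central does not hold: the saddle point is early.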